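In `C[C:3](=[S:1])[O:4][c:7]1ccccc1-c1ccncc1>>C[C:3]([S:1][c:7]1ccccc1-c1ccncc1)=[O:4]`, C7-S1 has to form and C7-O4 has to break. The step drawn here, read from left to right, is a 1,3 shift of an aryl group from oxygen to sulfur in O-aryl thiono compounds. C7 is a carbon of the benzene ring, and the ring carbon beside it carries a pyridine ring. In the drawn reactant C3 holds S1 by a double bond and O4 by a single bond, and the drawn product has these the other way round: C3-S1 drops to a single bond, and O4-C3 rises to a double bond.

What has to be known about this step? How high does the saddle point stand? Does that height stay put when the kind of energy changes? From where is it counted? And where does the path end? Each of these needs its own answer, and a single figure labelled the barrier settles none of them until its terms are stated.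

A height needs its terms named: here the level is ωB97M-V/def2-TZVP//B3LYP-D3(BJ)/def2-SVP in the gas phase, energies are told in electronic energy and a barrier is measured from the reactant at its lowest located minimum, save where something else is named. The calculation finds a 44.2 kcal/mol barrier at ωB97M-V/def2-TZVP//B3LYP-D3(BJ)/def2-SVP in the gas phase, in electronic energy, above the reactant at its lowest located minimum.

That figure treats the nuclei as standing still, and a careful reader asks what vibration does to it. Zero-point energy is the vibrational energy that a molecule keeps even at absolute zero. Once this term enters, the saddle point stands at a 42.6 kcal/mol barrier at ωB97M-V/def2-TZVP//B3LYP-D3(BJ)/def2-SVP in the gas phase, in electronic energy with zero-point energy, above the reactant at its lowest located minimum.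

Enthalpy is the next kind to test, and here the count is a 42.5 kcal/mol barrier at ωB97M-V/def2-TZVP//B3LYP-D3(BJ)/def2-SVP in the gas phase, in enthalpy, above the reactant at its lowest located minimum.

Free energy comes next, as a 42.9 kcal/mol barrier at ωB97M-V/def2-TZVP//B3LYP-D3(BJ)/def2-SVP in the gas phase, in free energy (harmonic, 1 atm), above the reactant at its lowest located minimum.

What do the low modes do to that? Treated after Grimme, they give a 42.7 kcal/mol barrier at ωB97M-V/def2-TZVP//B3LYP-D3(BJ)/def2-SVP in the gas phase, in free energy (low modes after Grimme, 1 atm), above the reactant at its lowest located minimum.

And the standard state? The harmonic treatment now gives a 42.9 kcal/mol barrier at ωB97M-V/def2-TZVP//B3LYP-D3(BJ)/def2-SVP in the gas phase, in free energy (harmonic, 1 M), above the reactant at its lowest located minimum. The treatment after Grimme gives a 42.7 kcal/mol barrier at ωB97M-V/def2-TZVP//B3LYP-D3(BJ)/def2-SVP in the gas phase, in free energy (low modes after Grimme, 1 M), above the reactant at its lowest located minimum.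

From where is all this counted? A single molecule enters the step, with no partner to approach. Another zero still needs checking, the one where the path itself starts, and there the calculation has a 44.2 kcal/mol barrier at ωB97M-V/def2-TZVP//B3LYP-D3(BJ)/def2-SVP in the gas phase, in electronic energy, above the minimum at the reactant end of the path.

Where does the step lead?

The step has a -9.3 kcal/mol reaction energy at B3LYP-D3(BJ)/def2-SVP in the gas phase, in electronic energy, between the minima at the two ends of the path.

It shows a -10.7 kcal/mol reaction energy at ωB97M-V/def2-TZVP//B3LYP-D3(BJ)/def2-SVP in the gas phase, in electronic energy, between the minima at the two ends of the path.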